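The formyl member is drawn as `CC(C)[C:1]#[N+:6][O-:8].C/[CH:2]=[CH:3]/C=O>>CC(C)[C:1]1=[N:6][O:8][C@@H:2](C)[C@@H:3]1C=O` and the methyl member as `CC(C)[C:1]#[N+:6][O-:8].C/[CH:3]=[CH:2]/C>>CC(C)[C:1]1=[N:6][O:8][C@H:2](C)[C@H:3]1C`.

The pair shown is made of two reactions of a single class: from left to right as drawn, a 1,3-dipolar cycloaddition of a nitrile oxide to an alkene each time.

The single change between the two structures is the group on C3: a formyl group in the formyl member, a methyl group in the methyl member. The left-hand side of each reaction holds two separate molecules. One is the nitrile oxide, in which C1 is triply bonded to N6, and N6 carries a positive and O8 a negative formal charge. The other is an alkene with the double bond C3-C2. The right-hand side of each reaction holds one molecule, with a five-membered ring of C1, N6, O8, C2 and C3. Two bonds are new on that side in both members: C1-C3 and O8-C2. C3-C2 drops to a single bond, C1-N6 is a double bond on the right-hand side, and the two formal charges are gone. The varied group is bonded directly to C3, an atom whose bonds change, on both sides of each reaction. On the left-hand side it stands on one end of the double bond; on the right-hand side it is a substituent on the ring atom C3, which is bonded to both C1 and C2.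

Neither the level nor the medium changes: each number is a reaction energy at B3LYP-D3(BJ)/def2-SVP in the gas phase; one definition serves both members: right-hand side less left-hand side, taken between the separate, relaxed molecules of the two sides; the same structures, optimised at B3LYP-D3(BJ)/def2-SVP, are used for both kinds of energy, and the harmonic frequencies come from that level; a difference of 1.0 kcal/mol or less is too close to call; above that, the lower reaction energy is the more negative or less positive one; zero-point correction means adding, for each molecule, the energy that its harmonic vibrations keep at absolute zero.

Taken in electronic energy, the reaction energy is -38.7 kcal/mol in the formyl member's case and -43.2 kcal/mol in the methyl member's: a difference of 4.5 kcal/mol, and the methyl member lies lower.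

The reaction energies in the zero-point-corrected energy are -34.9 kcal/mol (the formyl member) and -39.0 kcal/mol (the methyl member); the two differ by 4.1 kcal/mol, with the methyl member the lower.

The methyl member's reaction energy less the formyl member's equals the energy of an exchange on paper, in which the methyl member's reaction runs forwards and the formyl member's backwards.

On going from electronic energy to the zero-point-corrected energy the reaction energy of the formyl member shifts by +3.8 kcal/mol, the one of the methyl member by +4.2 kcal/mol: the difference goes from -4.5 kcal/mol to -4.1 kcal/mol, a change of 0.4 kcal/mol.

In this class, where 865 pairs of 961 reactions are counted, a reaction energy shifts by 3.8 kcal/mol in the median, a difference by 0.3 kcal/mol (sizes only); eight in ten differences change by 0.6 kcal/mol at most; for the 624 pairs that can be ranked in electronic energy, the ranking in the zero-point-corrected energy is the same in 595, reversed in none and too close to call in 29; this pair was itself counted.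

For one more pair from the class, no correction is applied: the difference in electronic energy is taken over in the zero-point-corrected energy, and eight times out of ten that misses by 0.6 kcal/mol or less; the lower member stays the lower in 595 of 624 pairs that can be ranked; for a single reaction energy the median shift is 3.8 kcal/mol, two times the difference's 0.3 kcal/mol or more; the counts compare one setting with the other and give no verdict on the harmonic treatment.

This pair's own difference changes by 0.4 kcal/mol between the two settings, within the rule's 0.6 kcal/mol; the methyl member stays the lower member, in electronic energy and in the zero-point-corrected energy.

How often such an estimate holds was counted on some computed cases of the class; for further cases it may hold less often.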